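Two starting molecules are drawn here: `[CH3:8][C:3]1=[C:2]([C:9](=[O:7])C2OCCO2)CCCC1` for the 1,3-dioxolan-2-yl member and `CC(=O)OC[C:9](=[O:7])[C:2]1=[C:3]([CH3:8])CCCC1` for the acetoxymethyl member. Both have a methyl carbon, C8, on the ring carbon C3. C3 is double-bonded to the ring carbon C2, and C2 carries the carbonyl carbon C9 with its oxygen O7.

What happens to these atoms? The labelled reaction of the 1,3-dioxolan-2-yl member is `C1CC[C:2]([C:9](C2OCCO2)=[O:7])=[C:3]([CH3:8])C1>>C1CC/[C:2](=[C:9](\C2OCCO2)[OH:7])[C:3](=[CH2:8])C1`. H8 leaves C8 and moves to O7, so H8-C8 breaks and H8-O7 forms. The double bonds shift along the chain as drawn: C3-C2 drops to a single bond, C2-C9 rises to a double bond, C9-O7 drops to a single bond and C8-C3 rises to a double bond. The acetoxymethyl member is drawn with the same changes.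

Where does the change between the members sit? It sits on C9, next to O7, the atom that gains H8. The 1,3-dioxolan-2-yl group joins C9 through a ring carbon bearing two oxygens. The acetoxymethyl group joins C9 through a methylene carbon bearing one oxygen.

What should that do to the barrier? The forecaster reasoned that the two oxygens on the ring carbon would pull electron density away from O7. That pull should make O7 a poorer acceptor for H8. The single oxygen of the acetoxymethyl group was thought to pull more weakly. The forecaster expected the acetoxymethyl member to have the lower barrier. It also guessed a size for the gap.

Unless the sentence names something else, read every energy as electronic energy at ωB97M-V/def2-TZVP on geometries from B3LYP-D3(BJ)/def2-SVP in the gas phase and every barrier as measured from the reactant at its lowest located minimum. As to the two barriers, the blind forecast that the acetoxymethyl member would have the lower barrier holds: the barrier in electronic energy above the reactant at its lowest located minimum at ωB97M-V/def2-TZVP//B3LYP-D3(BJ)/def2-SVP in the gas phase for the 1,3-dioxolan-2-yl member, 33.1 kcal/mol, is higher than that for the acetoxymethyl member, 31.7 kcal/mol. In the calculation, the barrier in electronic energy above the reactant at its lowest located minimum at ωB97M-V/def2-TZVP//B3LYP-D3(BJ)/def2-SVP in the gas phase of the 1,3-dioxolan-2-yl member lies 1.4 kcal/mol above that of the acetoxymethyl member. On the size of that gap, the blind forecast of 1.5 kcal/mol for the gap by which the acetoxymethyl member would lie below the other, both barriers taken in electronic energy above the reactant at its lowest located minimum at ωB97M-V/def2-TZVP//B3LYP-D3(BJ)/def2-SVP in the gas phase, came out 0.1 kcal/mol too large, which counts as a hit.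

What do the two transition states look like? The bond orders are of Wiberg's kind, in the IAO basis, at B3LYP-D3(BJ)/def2-SVP. The group on C9 stands next to O7. The bond to ask about is therefore H8-O7, and with it H8-C8, the bond that H8 leaves.

H8-C8 and H8-O7 are about equally far along at the transition state of the acetoxymethyl member. The other member gives its own answer: H8-C8 and H8-O7 are about equally far along at the transition state of the 1,3-dioxolan-2-yl member. Set beside each other, the two members are about the same in the mean share of their change in bond order that the two forming and breaking bonds have made, the share of its change in bond order that H8-O7 has made, the share of its change in bond order that H8-C8 has made and the synchronicity, all at the transition state. Along the path, the transition state is central in both members.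

Where does each step end? The acetoxymethyl member comes to a reaction energy for the acetoxymethyl member of 11.5 kcal/mol in electronic energy between the reactant and the product, each at its lowest located minimum at ωB97M-V/def2-TZVP//B3LYP-D3(BJ)/def2-SVP in the gas phase. The 1,3-dioxolan-2-yl member has a reaction energy for the 1,3-dioxolan-2-yl member of 10.5 kcal/mol in electronic energy between the reactant and the product, each at its lowest located minimum at ωB97M-V/def2-TZVP//B3LYP-D3(BJ)/def2-SVP in the gas phase.

One more pair of barriers remains to be read. The barrier in electronic energy above the reactant at its lowest located minimum at B3LYP-D3(BJ)/def2-SVP in the gas phase for the acetoxymethyl member, 28.7 kcal/mol, and that for the 1,3-dioxolan-2-yl member, 29.5 kcal/mol, are about the same.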